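The forecaster thought that this open chain would close on itself. Let us put the step on the board: `CO/[C:6]([CH:1]=[CH2:8])=[CH:7]\CCC/[CH:5]=[CH:4]/C(F)(F)F>>CO[C:6]1=[CH:1][CH2:8][C@H:4](C(F)(F)F)[C@H:5]2CCC[C@@H:7]12`. The step drawn here, read from left to right, is an intramolecular Diels-Alder reaction.

We read the chain from one end, unhurried. C8 is a methylene end, double-bonded to C1. C1 is joined to C6, and C6 carries the methoxy group and a double bond to C7. From C7 a tether of three methylene groups runs to C5. C5 is double-bonded to C4, and C4 carries the trifluoromethyl group. Two bonds form, C8-C4 and C7-C5. As drawn, C1-C6 rises to a double bond, while C8-C1, C6-C7 and C4-C5 each drop to a single bond. The product has a six-membered ring fused to a five-membered ring.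

Now we go through the forecaster's reasoning, with no numbers on the board yet. The forecaster reasoned that the methoxy group on C6 would push electron density into the diene, and that C7 would be the terminus enriched by it. It reasoned that the trifluoromethyl group on C4 would pull density from the alkene and leave C5 as the more electrophilic end. The forecaster concluded that the strongest contact should be between C7 and C5. That pair would also be the one closed by the short tether. The forecaster expected a short C7-C5 at the transition state and a long C8-C4 there. The forecaster pictured C8-C4 as the weaker contact, since C8 would be the less polarized diene terminus. On the height of the climb, it thought the tether would cost something. It reasoned that the push and pull of the two groups would pay part of that cost back. With one bond moderately formed and the other still long, the forecaster judged that the transition state would be central.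

We turn to the calculation and begin with the distances at the saddle point. The ring fusion at this saddle point is cis. The optimised structure has C7-C5 measuring 2.23 Å at the transition state. The forecast of 2.15 Å for C7-C5 was 0.08 Å too short, which counts as a hit. We move across the ring and find C8-C4 measuring 2.34 Å. As for that distance, the forecast of 2.45 Å for C8-C4 was 0.11 Å too long, which counts as a hit. C7-C5 at the transition state, 2.23 Å, is shorter than C8-C4, 2.34 Å. Where do these two distances end up? The final structure has C8-C4 measuring 1.54 Å at the product end of the path and C7-C5 measuring 1.56 Å.

What lies between the two ends? The path has a single stage. The saddle point carries a single imaginary frequency of 423i cm-1. C8-C4 makes up 54% of the stretching of the two forming bonds in the imaginary mode, and C7-C5 makes up 46% of the stretching of the two forming bonds in the imaginary mode.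

How far have the bonds come at that point? We need a yardstick on the board for this. Charges are IAO charges and bond orders are Wiberg bond orders in the IAO basis, at B3LYP-D3(BJ)/def2-SVP. The bond order of C8-C4 at the transition state, 0.31, and that of C7-C5, 0.34, are about the same. We turn to the three bonds of the diene and write down a bond order of 1.30 for C1-C6 at the transition state, a bond order of 1.56 for C8-C1 and a bond order of 1.41 for C6-C7. The alkene has a bond order of 1.50 for C4-C5. C8-C4 stands at 31% of its change in bond order, and C7-C5 stands at 35% of its change in bond order. On average the two forming bonds stand at 33% of their change in bond order. The blind forecast that the transition state would be central does not hold: this is an early transition state.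

That leaves the question of height, and we write our convention up first. Barriers are counted from the reactant at its lowest located minimum; unless something else is named they are given in electronic energy, in the gas phase, at ωB97M-V/def2-TZVP//B3LYP-D3(BJ)/def2-SVP. For the whole step the calculation gives a -44.6 kcal/mol reaction energy in electronic energy between the separate, relaxed molecules of the two sides at ωB97M-V/def2-TZVP//B3LYP-D3(BJ)/def2-SVP in the gas phase. The climb to the saddle point comes out as a barrier of 24.0 kcal/mol in electronic energy above the reactant at its lowest located minimum at ωB97M-V/def2-TZVP//B3LYP-D3(BJ)/def2-SVP in the gas phase. The blind forecast of 23.0 kcal/mol for the barrier in electronic energy above the reactant at its lowest located minimum at ωB97M-V/def2-TZVP//B3LYP-D3(BJ)/def2-SVP in the gas phase was 1.0 kcal/mol too low, which counts as a hit.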